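Student: When people quote "the barrier" of a step like this one, which number do they mean?

Tutor: Start with the bonds that have to be made and broken in `C/[CH:7]=[CH:1]/[N-:4][N+:6]#[C:9]c1ccco1>>C[C@H:7]1[CH:1]=[N:4][N:6]=[C:9]1c1ccco1`. C9-C7 forms, and no bond breaks. C1-C7 drops to a single bond, N4-C1 rises to a double bond, and C9-N6 drops from a triple to a double bond. The methyl group stays on C7 and the furan ring stays on C9. The open chain of the reactant ends as a five-membered ring holding two nitrogen atoms.

As drawn, from left to right, this step is a 1,5-electrocyclisation of an N-vinyl nitrile imine.

One saddle point lies between the two minima of this path. How high does it stand? Does one number answer that, or does the answer change with the kind of energy, the level of theory and the medium?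

We need a convention before any value. Energies are given in electronic energy at ωB97M-V/def2-TZVP//B3LYP-D3(BJ)/def2-SVP in the gas phase and a barrier is counted from the minimum at the reactant end of the path, unless something else is named. On that footing, the step has an 11.8 kcal/mol barrier above the minimum at the reactant end of the path, in electronic energy at ωB97M-V/def2-TZVP//B3LYP-D3(BJ)/def2-SVP in the gas phase.

Now take the kinds of energy one at a time. Zero-point energy comes in first, and the calculation then has an 11.1 kcal/mol barrier above the minimum at the reactant end of the path, in electronic energy with zero-point energy at ωB97M-V/def2-TZVP//B3LYP-D3(BJ)/def2-SVP in the gas phase. Enthalpy is next, with a 10.5 kcal/mol barrier above the minimum at the reactant end of the path, in enthalpy at ωB97M-V/def2-TZVP//B3LYP-D3(BJ)/def2-SVP in the gas phase. The harmonic free energy stands at a 12.5 kcal/mol barrier above the minimum at the reactant end of the path, in free energy (harmonic, 1 atm) at ωB97M-V/def2-TZVP//B3LYP-D3(BJ)/def2-SVP in the gas phase. The low modes get their own treatment in the next value, a 12.0 kcal/mol barrier above the minimum at the reactant end of the path, in free energy (low modes after Grimme, 1 atm) at ωB97M-V/def2-TZVP//B3LYP-D3(BJ)/def2-SVP in the gas phase.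

For a dissolved species, the standard state is the fixed concentration at which its free energy is counted. Taken at the molar standard state, the harmonic treatment has a 12.5 kcal/mol barrier above the minimum at the reactant end of the path, in free energy (harmonic, 1 M) at ωB97M-V/def2-TZVP//B3LYP-D3(BJ)/def2-SVP in the gas phase. The treatment of the low modes has a 12.0 kcal/mol barrier above the minimum at the reactant end of the path, in free energy (low modes after Grimme, 1 M) at ωB97M-V/def2-TZVP//B3LYP-D3(BJ)/def2-SVP in the gas phase.

The level that produced the geometries offers a second view of these kinds. There, going from electronic energy to enthalpy at B3LYP-D3(BJ)/def2-SVP in the gas phase lowers the barrier, counted from the minimum at the reactant end of the path, by 1.3 kcal/mol. For the free energy, going from electronic energy to free energy (low modes after Grimme, 1 M) at B3LYP-D3(BJ)/def2-SVP in the gas phase moves the barrier, counted from the minimum at the reactant end of the path, by 0.2 kcal/mol: the two values count as about the same.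

Now hold the geometries still and change only the level of theory. Keeping the structures of the saddle point and of the minima on both sides as B3LYP-D3(BJ)/def2-SVP gave them, the barrier in electronic energy above the minimum at the reactant end of the path in the gas phase is 15.9 kcal/mol at B3LYP-D3(BJ)/def2-SVP, 14.4 kcal/mol at B3LYP-D3(BJ)/def2-TZVP, 14.5 kcal/mol at ωB97X-D/def2-TZVP and 11.8 kcal/mol at ωB97M-V/def2-TZVP. Read as a shift, with B3LYP-D3(BJ)/def2-SVP as the reference, B3LYP-D3(BJ)/def2-TZVP//B3LYP-D3(BJ)/def2-SVP gives a barrier, counted from the minimum at the reactant end of the path, that is 1.5 kcal/mol lower, in electronic energy in the gas phase. For the other functional, with B3LYP-D3(BJ)/def2-SVP as the reference, ωB97X-D/def2-TZVP//B3LYP-D3(BJ)/def2-SVP gives a barrier, counted from the minimum at the reactant end of the path, that is 1.4 kcal/mol lower, in electronic energy in the gas phase.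

The medium comes last, with two solvents and two continuum models for each. For the first solvent, at B3LYP-D3(BJ)/def2-SVP, in electronic energy, a conductor-like polarizable continuum model of acetonitrile in place of the gas phase lowers the barrier, counted from the minimum at the reactant end of the path, by 2.3 kcal/mol. With its second model, at B3LYP-D3(BJ)/def2-SVP, in electronic energy, the SMD (solvation model based on density) continuum model of acetonitrile in place of the gas phase lowers the barrier, counted from the minimum at the reactant end of the path, by 2.2 kcal/mol. Turning to the other solvent, at B3LYP-D3(BJ)/def2-SVP, in electronic energy, a conductor-like polarizable continuum model of toluene in place of the gas phase lowers the barrier, counted from the minimum at the reactant end of the path, by 1.2 kcal/mol. With its second model, at B3LYP-D3(BJ)/def2-SVP, in electronic energy, the SMD (solvation model based on density) continuum model of toluene in place of the gas phase moves the barrier, counted from the minimum at the reactant end of the path, by 0.4 kcal/mol: the two values count as about the same.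

Where does the step lead? The step has a reaction energy of -37.9 kcal/mol between the minima at the two ends of the path, in electronic energy at B3LYP-D3(BJ)/def2-SVP in the gas phase. It also has a reaction energy of -49.8 kcal/mol between the minima at the two ends of the path, in electronic energy at ωB97M-V/def2-TZVP//B3LYP-D3(BJ)/def2-SVP in the gas phase.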